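Bonds to make, read off `Cc1ccc([N:4]=[N+:8]=[N-:2])cc1.C/[CH:1]=[CH:3]/C=O>>Cc1ccc([N:4]2[N:8]=[N:2][C@@H:1](C)[C@@H:3]2C=O)cc1`: N4-C3 and N2-C1, both new on the product side.

The step drawn here, read from left to right, is a 1,3-dipolar cycloaddition of an azide to an alkene.

Left side, two molecules. The azide is para-tolyl azide: a benzene ring with a methyl group on one carbon and the azide chain on the carbon opposite. In that chain N4 is attached to the ring, N8 stands in the middle with the formal plus charge, and N2 stands at the end with the formal minus charge. The alkene partner is crotonaldehyde, drawn trans, a four-carbon chain with its double bond between C1 and C3.

Right side, one molecule: a triazoline, a five-membered ring of three nitrogens in a row, N4, N8 and N2, closed by the two carbons C1 and C3. No bond breaks outright. N4-N8 drops to a single bond, and C3-C1 drops to a single bond. The ring's one double bond lies between N8 and N2, and the product carries no formal charges.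

Now what sits at the reacting atoms. N4 carries the tolyl ring and bonds to C3, which carries the aldehyde group. N2 carries no substituent and bonds to C1, which carries the methyl group. C1 and C3 are both stereocentres in the product.

Each reaction energy is the difference between the separate, relaxed molecules of the two sides: what the product side has, less what the reactant side has; the class is one in which two molecules become one; the geometries, the harmonic frequencies and the energies all come from one level, B3LYP-D3(BJ)/def2-SVP in the gas phase. This step's reaction energy is -22.9 kcal/mol in electronic energy and -19.2 kcal/mol with zero-point energy: a correction of +3.7 kcal/mol. The correction is a change in zero-point energy, the energy that every vibration keeps even at absolute zero: two molecules end as one, so free motion has turned into further vibrations, and the product side holds more zero-point energy. Taking every class together, over 22,029 computed steps in which two molecules become one, none larger than 28 non-hydrogen atoms, the middle one of the corrections is +4.5 kcal/mol; four in five stay between +3.4 kcal/mol and +5.6 kcal/mol; for a similar step of a class not counted here: add 4.5 kcal/mol to its electronic reaction energy; margin 1.1 kcal/mol. That margin comes from the classes counted, most of them cycloadditions, and holds less often outside them. +4.0 kcal/mol is the median correction of 636 counted steps of this one class; four in five of them lie from +3.6 kcal/mol to +4.5 kcal/mol; this step lies inside that range. The reaction energy with zero-point energy of a further step of this class is estimated by its electronic reaction energy plus 4.0 kcal/mol, the margin being 0.5 kcal/mol, that range's farthest reach from its median; both margins are on the correction between the two kinds of energy, neither on the level's own error. For this step the coarser estimate is -18.4 kcal/mol, the computed value -19.2 kcal/mol: 0.8 kcal/mol away, inside the coarser rule's margin of 1.1 kcal/mol. Worked with the class's median, -22.9 kcal/mol plus 4.0 kcal/mol comes to -18.9 kcal/mol, 0.3 kcal/mol from the computed -19.2 kcal/mol, inside the class's margin of 0.5 kcal/mol; here the class's rule comes nearer.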